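Which bonds have to be made and broken in `C[C:1]1([N+:5](=[O:4])[O-:8])CCCCC[CH2:6]1>>C[C:1]1=[CH:6]CCCCC1.[N:5](=[O:4])[OH:8]`?

H6-O8 has to be made, and H6-C6 and C1-N5 have to be broken. As drawn, from left to right, this step is a five-centre loss of nitrous acid from a nitroalkane. Start on the left. The reactant, `C[C:1]1([N+:5](=[O:4])[O-:8])CCCCC[CH2:6]1`, is a saturated seven-membered carbon ring, a cycloheptane, with a methyl group and a nitro group on one and the same ring carbon. That carbon is C1, and the nitro group is bonded to it through N5. N5 carries O4 by a double bond and O8 by a single bond, with a formal positive charge on N5 and a formal negative charge on O8. Next to C1 in the ring stands C6, a methylene carbon, and H6 is one of its two hydrogens.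

On the right stand two neutral molecules. One is the ring alkene `C[C:1]1=[CH:6]CCCCC1`, methylcycloheptene, in which C6-C1 rises to a double bond. There C1 carries the methyl group and C6 carries one hydrogen. The other is nitrous acid, `[O:4]=[N:5][OH:8]`. H6 passes from C6 to O8, and N5 leaves C1 with both its oxygens. In the nitrous acid, O8 is the hydroxyl oxygen, and neither N5 nor O8 has a formal charge.

The energies are electronic, in the gas phase; both levels are run on one set of geometries, from B3LYP-D3(BJ)/def2-SVP; a reaction energy is the difference between the separate, relaxed molecules of the two sides. At B3LYP-D3(BJ)/def2-SVP this step's reaction energy is 25.0 kcal/mol; at B3LYP-D3(BJ)/def2-TZVP it is 18.6 kcal/mol, a shift of -6.4 kcal/mol. Among the 94 steps counted for this class, the same change of level shifts the reaction energy by -6.4 kcal/mol in the median, by -7.4 kcal/mol to -5.5 kcal/mol in eight of ten; not among those counted, this step lies inside that span. As to a further step of the class, take 6.4 kcal/mol off the value at B3LYP-D3(BJ)/def2-SVP, and the result estimates that step's reaction energy at B3LYP-D3(BJ)/def2-TZVP; 1.0 kcal/mol is the margin, as far as that span reaches from the median; it is the shift's spread that the margin measures: how near either level comes to the true value is another matter. Worked on this step, 25.0 kcal/mol less 6.4 kcal/mol makes 18.6 kcal/mol: the value at B3LYP-D3(BJ)/def2-TZVP, to the tenth; if the 6.4 kcal/mol is left out, the gap comes to 6.4 kcal/mol.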